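How high is the barrier for closing a ring from `[CH2-:3][N+:6]#[C:8]c1ccccc1` and its relatives with `[CH:1]#[C:2]C(F)(F)F`, and which other quantity changes with the group on C8?

In every member the varied group sits on C8, and C8 is joined by a triple bond to N6. N6 bears the positive charge and carries the methylene end C3, which is drawn with the negative charge. The other partner, `[CH:1]#[C:2]C(F)(F)F`, has the trifluoromethyl group on C2 and a hydrogen on C1. For the phenyl member the labelled reaction is `c1ccc([C:8]#[N+:6][CH2-:3])cc1.FC(F)(F)[C:2]#[CH:1]>>FC(F)(F)[C:2]1=[CH:1][C:8](c2ccccc2)=[N:6][CH2:3]1`. Two bonds form, C8-C1 and C3-C2, while C1-C2 and N6-C8 each drop to a double bond. The atoms C8, N6, C3, C2 and C1 end up in one five-membered ring.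

The members differ at C8 alone, and C8 is itself one of the atoms that takes up a new bond. Two members carry an open chain there: the methyl member, `[CH2-:3][N+:6]#[C:8]C`, and the ethyl member, `[CH2-:3][N+:6]#[C:8]CC`. Three carry a benzene ring bonded directly to C8: the phenyl member, the 4-fluorophenyl member, `[CH2-:3][N+:6]#[C:8]c1ccc(F)cc1`, and the 4-nitrophenyl member, `[CH2-:3][N+:6]#[C:8]c1ccc([N+](=O)[O-])cc1`. In the last two the fluorine or the nitro group stands on the ring carbon opposite the bond to C8.

The forecaster reasoned that the trifluoromethyl group would leave the alkyne electron-poor. It expected that anything raising the filled orbital of the other partner would lower the barrier. Open chains on C8 should donate weakly and spread no charge. The forecaster expected ethyl to stand just below methyl because ethyl would donate slightly more. A benzene ring on C8 should spread the negative charge and make the partner harder to bend, and that would put all three ring members above the two chain members. The forecaster judged that fluorine would place the 4-fluorophenyl member slightly above phenyl. It expected that the nitro group would withdraw strongly and lift the 4-nitrophenyl member above both.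

To put numbers on this, unless something else is named, an energy here is an electronic energy at ωB97M-V/def2-TZVP on geometries from B3LYP-D3(BJ)/def2-SVP in the gas phase, and a barrier is counted from the complex of the two partners. The blind forecast that the barriers would rise in the order the ethyl member, the methyl member, the phenyl member, the 4-fluorophenyl member and the 4-nitrophenyl member stays open: the calculation does not settle it: in rising order of the barrier in electronic energy above the complex of the two partners at ωB97M-V/def2-TZVP//B3LYP-D3(BJ)/def2-SVP in the gas phase: the ethyl member, 5.2 kcal/mol, and the methyl member, 5.3 kcal/mol, and the phenyl member, 5.8 kcal/mol, and the 4-fluorophenyl member, 6.0 kcal/mol, and the 4-nitrophenyl member, 6.2 kcal/mol, about the same. Across the five members the spread comes to a range of 1.0 kcal/mol between the lowest and the highest value of the barrier in electronic energy above the complex of the two partners at ωB97M-V/def2-TZVP//B3LYP-D3(BJ)/def2-SVP in the gas phase in the series. On the geometry level itself the counterpart is a range of 0.9 kcal/mol between the lowest and the highest value of the barrier in electronic energy above the complex of the two partners at B3LYP-D3(BJ)/def2-SVP in the gas phase in the series.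

Which other quantity changes from member to member? The reaction energy comes first. In rising order of the reaction energy in electronic energy between the minima at the two ends of the path at ωB97M-V/def2-TZVP//B3LYP-D3(BJ)/def2-SVP in the gas phase: the 4-nitrophenyl member, -100.2 kcal/mol, and the methyl member, -100.1 kcal/mol, and the ethyl member, -100.0 kcal/mol, and the phenyl member, -99.4 kcal/mol, and the 4-fluorophenyl member, -99.2 kcal/mol, about the same.

Now the distances at the saddle point. In rising order of the length of C8-C1 at the transition state: the 4-nitrophenyl member, 2.46 Å; the 4-fluorophenyl member, 2.51 Å, and the ethyl member, 2.51 Å, and the methyl member, 2.51 Å, and the phenyl member, 2.51 Å, about the same. The partner bond C3-C2 belongs beside it. C3-C2 at the transition state of the 4-nitrophenyl member, 2.56 Å, is longer than C8-C1, 2.46 Å. C3-C2 at the transition state of the methyl member, 2.58 Å, is longer than C8-C1, 2.51 Å.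

How far have these bonds come? Here by bond order is meant the Wiberg bond order in the IAO basis, by charge the IAO charge, at B3LYP-D3(BJ)/def2-SVP. The transition state is early in all five members. C8-C1 stands at 17% of its change in bond order at the transition state of the 4-nitrophenyl member, and C3-C2 stands at 15% of its change in bond order. At the transition state of the 4-nitrophenyl member, C8-C1 and C3-C2 are about equally far along. In the chain members the picture can be read from the methyl case: C8-C1 stands at 16% of its change in bond order at the transition state of the methyl member, and C3-C2 stands at 14% of its change in bond order.

One more quantity is the charge on the atom that carries the varied group. The ring members show a charge of 0.01 e on C8 at the transition state of the phenyl member, a charge of 0.01 e on C8 at the transition state of the 4-fluorophenyl member and a charge of 0.05 e on C8 at the transition state of the 4-nitrophenyl member. The chain members show a charge of 0.04 e on C8 at the transition state of the methyl member and a charge of 0.03 e on C8 at the transition state of the ethyl member.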